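On the azide `O=S(=O)(c1ccccc1)[N:6]=[N+:3]=[N-:5]` the phenylsulfonyl group sits directly on N6, N3 is the middle nitrogen and N5 the terminal one. In the allene `C=[C:9]=[CH2:4]` C4 is a methylene end, and the central carbon C9 carries a second methylene. The drawn product is `C=[C:9]1[N:5]=[N:3][N:6](S(=O)(=O)c2ccccc2)[CH2:4]1`. Comparing the two sides, N6-C4 forms, N5-C9 forms, and both N6-N3 and C4-C9 drop to single bonds. The product's ring has five atoms, and the second methylene stays on C9 outside that ring.

As drawn, from left to right, this step is a 1,3-dipolar cycloaddition of an azide to an alkene.

What can be claimed before any calculation? The forecaster reasoned that the sulfonyl group would withdraw electron density from the azide and make it more reactive toward a hydrocarbon partner. The forecaster judged that such an activated azide would still demand a real activation against an unactivated partner. The forecaster expected the step to run clearly downhill because two new single bonds would replace two pi bonds and the azide would lose its internal charge separation.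

A sceptic wants those claims tested, so how high is the climb, and counted from where?

Unless something else is named, barriers are counted from the separated molecules and given in electronic energy, in the gas phase, at ωB97M-V/def2-TZVP//B3LYP-D3(BJ)/def2-SVP.

For the climb to the saddle point, the calculation gives a 22.4 kcal/mol barrier at ωB97M-V/def2-TZVP//B3LYP-D3(BJ)/def2-SVP in the gas phase, in electronic energy, above the separated molecules.

The blind forecast of 16.0 kcal/mol for the barrier in electronic energy above the separated molecules at ωB97M-V/def2-TZVP//B3LYP-D3(BJ)/def2-SVP in the gas phase proved 6.4 kcal/mol too low.

Yet the two partners also form a complex at the reactant end of the path. Starting from that minimum, the calculation finds a 25.6 kcal/mol barrier at ωB97M-V/def2-TZVP//B3LYP-D3(BJ)/def2-SVP in the gas phase, in electronic energy, above the complex of the two partners.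

How far apart do the two starting points lie? Counted from the complex of the two partners the barrier in electronic energy at B3LYP-D3(BJ)/def2-SVP in the gas phase is 6.2 kcal/mol higher than counted from the separated molecules. One caution: in a basis of this size each partner borrows the other's basis functions once the two are close, which lowers the complex and the transition state by a few kcal/mol against the separated molecules (basis-set superposition).

Does the figure survive a change of method while the structures stay untouched? Level after level on the same structures (the saddle point and the minima on both sides, from B3LYP-D3(BJ)/def2-SVP), the barrier in electronic energy above the separated molecules in the gas phase reads 16.2 kcal/mol at B3LYP-D3(BJ)/def2-SVP, 14.9 kcal/mol at B3LYP-D3(BJ)/6-31G(d), 20.0 kcal/mol at B3LYP-D3(BJ)/def2-TZVP, 19.7 kcal/mol at M06-2X/6-31G(d) and 22.4 kcal/mol at ωB97M-V/def2-TZVP.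

Each change deserves its own check against the level of the geometries. Taking them one at a time, in electronic energy in the gas phase, the change from B3LYP-D3(BJ)/def2-SVP to B3LYP-D3(BJ)/6-31G(d)//B3LYP-D3(BJ)/def2-SVP lowers the barrier, counted from the separated molecules, by 1.3 kcal/mol. Next, in electronic energy in the gas phase, the change from B3LYP-D3(BJ)/def2-SVP to B3LYP-D3(BJ)/def2-TZVP//B3LYP-D3(BJ)/def2-SVP raises the barrier, counted from the separated molecules, by 3.8 kcal/mol. Then, in electronic energy in the gas phase, the change from B3LYP-D3(BJ)/def2-SVP to M06-2X/6-31G(d)//B3LYP-D3(BJ)/def2-SVP raises the barrier, counted from the separated molecules, by 3.5 kcal/mol.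

One question remains: where does the step lead?

The step has a reaction energy of -41.7 kcal/mol at ωB97M-V/def2-TZVP//B3LYP-D3(BJ)/def2-SVP in the gas phase, in electronic energy, between the separate, relaxed molecules of the two sides.

The path shows a reaction energy of -37.4 kcal/mol at ωB97M-V/def2-TZVP//B3LYP-D3(BJ)/def2-SVP in the gas phase, in electronic energy, between the minima at the two ends of the path.

The same path shows a reaction energy of -34.2 kcal/mol at B3LYP-D3(BJ)/def2-SVP in the gas phase, in electronic energy, between the minima at the two ends of the path.

The blind forecast of -32.0 kcal/mol for the reaction energy in electronic energy between the separate, relaxed molecules of the two sides at ωB97M-V/def2-TZVP//B3LYP-D3(BJ)/def2-SVP in the gas phase proved 9.7 kcal/mol too high.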